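Look at the board with me: `C/[N:2]=[C:9](\N)C[CH:5]=O>>C[N:2]1[C:5](=O)C[C@@H:9]1N`. The forecaster thought of a ring closure joined to a hydrogen shift. Now read the drawing as it saw it. N2 carries a methyl group and a double bond to C9. C9 carries an amino group and a methylene, and that methylene leads to the aldehyde carbon C5, which bears H5. What has to change? C5-N2 forms and C9-H5 forms, C5-H5 breaks, and C9-N2 drops to a single bond. In the product, a ring of four atoms holds N2, C5, the methylene carbon and C9.

The forecaster pictured a hydride moving from C5 to C9 while the lone pair of N2 closed the new ring bond. How high should that climb be? The forecaster reasoned that the hydride must travel between two carbons across a methylene, through a tight and bent arrangement. It argued that N2 would have to reach C5 from an awkward angle in a forming ring of four atoms. It judged that the amino group on C9 would donate into that carbon and would make delivery of a hydride costly. The forecaster thought that the aldehyde carbon would be a good acceptor for N2 and would offer some compensation. It concluded that the barrier would stand well above those of ordinary polar additions. And the transition state? The forecaster expected a partly formed C5-N2 bond, with H5 roughly midway between C5 and C9. It reasoned that both bond-forming events would be partial and that the transition state should lie centrally along the path.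

Now turn to the calculation, and take the energies up front: unless something else is named, an energy here is an electronic energy at ωB97M-V/def2-TZVP on geometries from B3LYP-D3(BJ)/def2-SVP in the gas phase, and a barrier is counted from the minimum at the reactant end of the path. How high is the climb? The calculation gives a 77.2 kcal/mol barrier in electronic energy above the minimum at the reactant end of the path at ωB97M-V/def2-TZVP//B3LYP-D3(BJ)/def2-SVP in the gas phase. The blind forecast of 55.0 kcal/mol for the barrier in electronic energy above the minimum at the reactant end of the path at ωB97M-V/def2-TZVP//B3LYP-D3(BJ)/def2-SVP in the gas phase came out 22.2 kcal/mol too low. The step as a whole has a reaction energy in electronic energy between the minima at the two ends of the path at ωB97M-V/def2-TZVP//B3LYP-D3(BJ)/def2-SVP in the gas phase that comes to -5.2 kcal/mol.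

What does the saddle point look like? Begin with the new bond to hydrogen, where the optimised structures have C9-H5 at 1.11 Å at the product end of the path and C9-H5 at 1.82 Å at the transition state. The forecast of 1.45 Å for C9-H5 came out 0.37 Å too short. Move over to the ring bond, and you find C5-N2 at 1.37 Å at the product end of the path and C5-N2 at 1.56 Å at the transition state. The forecast of 1.85 Å for C5-N2 came out 0.29 Å too long. The bond that breaks comes with C5-H5 at 1.12 Å at the reactant end of the path and C5-H5 at 1.62 Å at the transition state.

Where does the charge sit? One convention comes in here: the bond orders are of Wiberg's kind, in the IAO basis and the charges are IAO charges, at B3LYP-D3(BJ)/def2-SVP. For the migrating hydrogen you read a charge of 0.10 e on H5 at the reactant end of the path and a charge of -0.26 e on H5 at the transition state. Its old partner shows a charge of 0.29 e on C5 at the reactant end of the path and a charge of 0.40 e on C5 at the transition state.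

What about the bonds themselves? The saddle point carries a C5-N2 bond order of 0.77, a C5-H5 bond order of 0.36 and a C9-H5 bond order of 0.23. The fourth bond stands at a C9-N2 bond order of 1.18. How far has each change gone? C5-N2 has covered 64% of the way to its product bond order, and C5-H5 has covered 61% of the way to its product bond order. C9-H5 has covered 24% of the way to its product bond order. Compare them directly: at the transition state, C5-N2 and C5-H5 are about equally far along, and at the transition state, C9-H5 is less advanced than C5-N2. On average the three forming and breaking bonds stand at 50% of their change in bond order at the transition state, and along the path the bonds change in one stage. The blind forecast that the transition state would be central holds: this is a central transition state.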